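For the step `COC(=O)C[C:2]#[N+:6][S-:8].[CH2:5]=[CH2:9]>>COC(=O)C[C:2]1=[N:6][S:8][CH2:9][CH2:5]1`, how high is the barrier, and which number does that word stand for?

On the left, C2 bears a methylene group that leads on to the methyl ester, N6 stands between C2 and S8 with the positive formal charge, and S8 ends the chain with the negative one. Ethylene offers two bare methylene ends, C5 and C9, with no group on either. C2-C5 and S8-C9 form, C5-C9 drops to a single bond, and C2-N6 drops to a double bond. The product holds a five-membered ring. As drawn, from left to right, this step is a 1,3-dipolar cycloaddition of a nitrile sulfide to an alkene.

The forecaster reasoned that this dipole was a high-energy one with a small frontier gap. It thought that even an unactivated alkene should add with ease. Bending the linear dipole was expected to be the main cost. The ester-bearing methylene on C2 was expected to trim the barrier slightly. For the reaction energy, the forecaster argued that two strong sigma bonds would replace two pi components. It judged that turning a fragile dipole into a stable ring would release energy, and it thought the carbon-sulfur bond would temper that release.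

For what follows, unless something else is named, an energy here is an electronic energy at ωB97M-V/def2-TZVP on geometries from B3LYP-D3(BJ)/def2-SVP in the gas phase, and a barrier is counted from the separated molecules. The calculation gives a 7.9 kcal/mol barrier in electronic energy above the separated molecules at ωB97M-V/def2-TZVP//B3LYP-D3(BJ)/def2-SVP in the gas phase. The blind forecast of 9.5 kcal/mol for the barrier in electronic energy above the separated molecules at ωB97M-V/def2-TZVP//B3LYP-D3(BJ)/def2-SVP in the gas phase came out 1.6 kcal/mol too high, which counts as a hit.

The first correction yields a 9.2 kcal/mol barrier in electronic energy with zero-point energy above the separated molecules at ωB97M-V/def2-TZVP//B3LYP-D3(BJ)/def2-SVP in the gas phase. The next kind of energy brings an 8.5 kcal/mol barrier in enthalpy above the separated molecules at ωB97M-V/def2-TZVP//B3LYP-D3(BJ)/def2-SVP in the gas phase. As a free energy, the climb comes out as a 19.7 kcal/mol barrier in free energy (harmonic, 1 atm) above the separated molecules at ωB97M-V/def2-TZVP//B3LYP-D3(BJ)/def2-SVP in the gas phase. The treatment of the low modes turns this into a 20.2 kcal/mol barrier in free energy (low modes after Grimme, 1 atm) above the separated molecules at ωB97M-V/def2-TZVP//B3LYP-D3(BJ)/def2-SVP in the gas phase. The standard state of a free energy for dissolved species is the reference concentration at which each species is counted, while a gas is referred to a reference pressure. On the molar scale, the harmonic treatment gives a 17.8 kcal/mol barrier in free energy (harmonic, 1 M) above the separated molecules at ωB97M-V/def2-TZVP//B3LYP-D3(BJ)/def2-SVP in the gas phase. The low-mode treatment on that scale gives an 18.3 kcal/mol barrier in free energy (low modes after Grimme, 1 M) above the separated molecules at ωB97M-V/def2-TZVP//B3LYP-D3(BJ)/def2-SVP in the gas phase.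

Turning to the level of theory, keeping the structures of the saddle point and of the minima on both sides as B3LYP-D3(BJ)/def2-SVP gave them, the barrier in electronic energy above the separated molecules in the gas phase is 3.8 kcal/mol at B3LYP-D3(BJ)/def2-SVP, 3.6 kcal/mol at B3LYP-D3(BJ)/6-31G(d), 4.3 kcal/mol at PBE0-D3(BJ)/def2-TZVP and 7.9 kcal/mol at ωB97M-V/def2-TZVP. Set against B3LYP-D3(BJ)/def2-SVP, B3LYP-D3(BJ)/6-31G(d)//B3LYP-D3(BJ)/def2-SVP moves the barrier, counted from the separated molecules, by 0.2 kcal/mol, which counts as about the same, both in electronic energy in the gas phase. Set against B3LYP-D3(BJ)/def2-SVP, PBE0-D3(BJ)/def2-TZVP//B3LYP-D3(BJ)/def2-SVP moves the barrier, counted from the separated molecules, by 0.5 kcal/mol, which counts as about the same, both in electronic energy in the gas phase.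

The solvent comes last. Going from the gas phase to a conductor-like polarizable continuum model of acetonitrile at B3LYP-D3(BJ)/def2-SVP, in electronic energy, raises the barrier, counted from the separated molecules, by 2.8 kcal/mol. Going from the gas phase to the SMD (solvation model based on density) continuum model of acetonitrile at B3LYP-D3(BJ)/def2-SVP, in electronic energy, raises the barrier, counted from the separated molecules, by 2.6 kcal/mol. Going from the gas phase to a conductor-like polarizable continuum model of toluene at B3LYP-D3(BJ)/def2-SVP, in electronic energy, raises the barrier, counted from the separated molecules, by 1.5 kcal/mol. Going from the gas phase to the SMD (solvation model based on density) continuum model of toluene at B3LYP-D3(BJ)/def2-SVP, in electronic energy, raises the barrier, counted from the separated molecules, by 1.6 kcal/mol.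

Where does the step lead? The path closes with a reaction energy of -40.3 kcal/mol in electronic energy between the minima at the two ends of the path at B3LYP-D3(BJ)/def2-SVP in the gas phase. It also has a reaction energy of -49.5 kcal/mol in electronic energy between the minima at the two ends of the path at ωB97M-V/def2-TZVP//B3LYP-D3(BJ)/def2-SVP in the gas phase. The step shows a reaction energy of -56.0 kcal/mol in electronic energy between the separate, relaxed molecules of the two sides at ωB97M-V/def2-TZVP//B3LYP-D3(BJ)/def2-SVP in the gas phase. The blind forecast of -47.0 kcal/mol for the reaction energy in electronic energy between the separate, relaxed molecules of the two sides at ωB97M-V/def2-TZVP//B3LYP-D3(BJ)/def2-SVP in the gas phase came out 9.0 kcal/mol too high.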